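Look with me at this step, `C1=C[C@@H:2]([OH:1])[C@@H:6]([CH3:3])C1>>C(=C/[CH:2]=[O:1])/C[CH:6]=[CH2:3].[H][H]`, and start with what sits on the reacting atoms: C2 carries a hydroxyl group, and C6, its ring neighbour, carries a methyl group.

The steps of one class all share one pattern of changing bonds between the same elements; in this step a hydrogen-hydrogen bond forms, a carbon-carbon bond breaks, a carbon-hydrogen bond breaks, a hydrogen-oxygen bond breaks, a carbon-carbon single bond becomes a double bond and a carbon-oxygen single bond becomes a double bond; the members are steps that start from one molecule, taken from two public data sets and computed anew. The sorting looks at the changing bonds and at which of them share an atom, at nothing beyond in the molecule; the members hold up to 8 non-hydrogen atoms.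

What is the reactant, `[CH3:3][C@H:6]1CC=C[C@H:2]1[OH:1]`? You have a five-membered carbon ring with one double bond, and C2 stands right beside that double bond. C2 bears O1 and one hydrogen, and O1 bears H1. C6 bears one hydrogen, the methyl carbon C3 and a ring methylene group, and H3 is one of the three hydrogens on C3.

Which bonds change? O1-H1 breaks, and C3-H3 breaks. C6-C2 breaks as well, and with that ring bond gone the five-membered ring opens. H3-H1 forms, which gives you molecular hydrogen, `[H][H]`. C2-O1 rises to a double bond, and C3-C6 rises to a double bond.

How are the reacting atoms arranged at the saddle point? H1, O1, C2, C6, C3 and H3 form a ring of six atoms there.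

And what is the organic product? It is the open chain `[CH2:3]=[CH:6]C/C=C\[CH:2]=[O:1]`: C2 is now the carbon of an aldehyde group, and C6 now bears C3 as a methylene end.

Barriers from the minimum at the reactant end of the path, in electronic energy, in the gas phase, on geometries optimised at B3LYP-D3(BJ)/def2-SVP. 75.9 kcal/mol at B3LYP-D3(BJ)/def2-SVP, 86.2 kcal/mol at ωB97M-V/def2-TZVP: this step's barrier moves by +10.3 kcal/mol between the two. Eight of ten of the 42 steps of its class computed alike show a move between +7.9 kcal/mol and +10.5 kcal/mol, with a median of +9.6 kcal/mol: this step lies inside that span. For a next step computed alike expect the barrier at ωB97M-V/def2-TZVP within 1.7 kcal/mol of its barrier at B3LYP-D3(BJ)/def2-SVP plus the class's median: eight of ten or more of the counted steps lay inside. Left as it stands, this step's 75.9 kcal/mol at B3LYP-D3(BJ)/def2-SVP lies 10.3 kcal/mol from its barrier at ωB97M-V/def2-TZVP; adding the median gives 85.5 kcal/mol and leaves 0.7 kcal/mol: within the allowance. This step is one of the 42 steps counted.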